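First the structures: `O=[S@@:5]1[CH2:6][CH:1]=[CH:3][C@H:4](C2CCC2)[O:9]1>>O=[S:5]=[O:9].C1CC(/[CH:4]=[CH:3]\[CH:1]=[CH2:6])C1`. The forecaster thought of a single event in which the ring would let go of sulfur dioxide and leave a diene behind.

I commit to the drawing before anything else. The ring has six atoms: S5, C6, C1, C3, C4 and O9. S5 carries an oxygen outside the ring. C4 carries the cyclobutyl group. C6 is a methylene end bonded to S5. C4 is bonded to O9. C1 and C3 share the ring's only double bond. The step drawn here, read from left to right, is a retro-hetero-Diels-Alder loss of sulfur dioxide from a sultine to a diene.

I count the changes. Two bonds break, C6-S5 and C4-O9. C6-C1 rises to a double bond, and C3-C4 rises to a double bond. C1-C3 drops to a single bond. O9-S5 rises to a double bond as well. I write the chain down: C6, C1, C3, C4. Those four carbons stay joined and become the diene. The cyclobutyl group stays on C4.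

Now the forecast, one guess at a time. The forecaster reasoned that the carbon-sulfur bond was the longer and weaker of the two. It reasoned that soft, polarizable sulfur would let that bond stretch a long way at the transition state. The carbon-oxygen bond should stretch only moderately by comparison. The forecaster thought the cyclobutyl group would help a little with partial positive character at C4.

For the barrier, the forecaster argued that losing a small stable molecule and making a conjugated diene would still cost a real climb. It reasoned that a cyclic six-electron path would keep that climb below a homolytic cleavage. The forecaster assumed the step would be roughly thermoneutral to mildly uphill in electronic energy. It concluded that the transition state would sit near the middle of the path.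

I leave the forecast there and open the calculation. I take one question at a time: lengths, bond orders, charges, energy.

I start with C6-S5. The computed structures give C6-S5 measuring 1.85 Å at the reactant end of the path and C6-S5 measuring 2.31 Å at the transition state. The forecast of 2.55 Å for C6-S5 came out 0.24 Å too long.

One length is done. I go to the other one, C4-O9. The optimised structures have C4-O9 measuring 1.44 Å at the reactant end of the path and C4-O9 measuring 2.00 Å at the transition state. The forecast of 2.05 Å for C4-O9 came out 0.05 Å too long, which counts as a hit. But C4-O9 has stretched more than C6-S5, so the guess that the carbon-oxygen bond would stretch less does not hold.

Lengths alone leave the bonding open, so I need a second measure. By bond order is meant the Wiberg bond order in the IAO basis, by charge the IAO charge, at B3LYP-D3(BJ)/def2-SVP.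

The breaking pair comes first. The calculation has C6-S5 with a bond order of 0.41 at the transition state and C4-O9 with a bond order of 0.36. The carbon chain comes next, with C6-C1 with a bond order of 1.39, C3-C4 with a bond order of 1.34 and C1-C3 with a bond order of 1.48. The departing fragment has O9-S5 with a bond order of 1.12.

I want those as progress along the way. C6-S5 has covered 55% of the way to its product bond order, and C4-O9 has covered 61% of the way to its product bond order. The two breaking bonds have made 58% of their change in bond order on average.

Where does that put the saddle point on the path? The blind forecast that the transition state would be central holds: the transition state is central. Along the path the bonds change in one stage.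

Charges next, at the fragment that leaves. O9 carries -0.57 e on O9 at the reactant end of the path and -0.69 e on O9 at the transition state. Sulfur carries 1.25 e on S5 at the reactant end of the path and 1.25 e on S5 at the transition state.

Now the energy. Barriers are counted from the minimum at the reactant end of the path; unless something else is named they are given in electronic energy with zero-point energy, in the gas phase, at PBE0-D3(BJ)/def2-TZVP//B3LYP-D3(BJ)/def2-SVP. This step's numbers are for its exo transition state.

I want the two ends of the path in place before the climb. The calculation gives a reaction energy of 9.0 kcal/mol in electronic energy with zero-point energy between the minima at the two ends of the path at PBE0-D3(BJ)/def2-TZVP//B3LYP-D3(BJ)/def2-SVP in the gas phase.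

I try the surroundings next. Going from the gas phase to the SMD (solvation model based on density) continuum model of acetonitrile at B3LYP-D3(BJ)/def2-SVP, in electronic energy, moves the barrier, counted from the reactant at its lowest located minimum, by 0.5 kcal/mol, which counts as about the same. Going from the gas phase to the SMD (solvation model based on density) continuum model of toluene at B3LYP-D3(BJ)/def2-SVP, in electronic energy, moves the barrier, counted from the reactant at its lowest located minimum, by 0.3 kcal/mol, which counts as about the same.

The climb itself comes last, across the functionals. The barrier in electronic energy with zero-point energy above the minimum at the reactant end of the path in the gas phase, always with the saddle point and the minima on both sides as optimised at B3LYP-D3(BJ)/def2-SVP, comes to 20.5 kcal/mol at B3LYP-D3(BJ)/def2-SVP, 26.7 kcal/mol at PBE0-D3(BJ)/def2-SVP, 27.5 kcal/mol at ωB97M-V/def2-TZVP, 27.6 kcal/mol at ωB97X-D/6-311+G(d,p) and 23.4 kcal/mol at PBE0-D3(BJ)/def2-TZVP. The blind forecast of 31.0 kcal/mol for the barrier in electronic energy with zero-point energy above the minimum at the reactant end of the path at PBE0-D3(BJ)/def2-TZVP//B3LYP-D3(BJ)/def2-SVP in the gas phase came out 7.6 kcal/mol too high.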